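`O=[N+]([O-])/[CH:3]=[CH:7]/[CH:5]=[CH2:6].CO/[CH:8]=[CH:2]/C#N`

On the left of this drawing a nitro group sits on C3, a methoxy group on C8 and a cyano group on C2: `O=[N+]([O-])/[CH:3]=[CH:7]/[CH:5]=[CH2:6].CO/[CH:8]=[CH:2]/C#N>>CO[C@H:8]1[CH2:6][CH:5]=[CH:7][C@H:3]([N+](=O)[O-])[C@@H:2]1C#N`.

As drawn, from left to right, this step is a Diels-Alder reaction.

The nitro compound `[CH2:6]=[CH:5]/[CH:7]=[CH:3]/[N+](=O)[O-]` is an open chain of four carbons in the sequence C3, C7, C5, C6, with double bonds at C7-C3 and C6-C5, and C6 is a methylene end. The other molecule, `CO/[CH:8]=[CH:2]/C#N`, has two carbons, C8 and C2, joined by a double bond, each with one hydrogen, and its methoxy and cyano groups lie trans across that bond. On the product side stands one molecule, `CO[C@H:8]1[CH2:6][CH:5]=[CH:7][C@H:3]([N+](=O)[O-])[C@@H:2]1C#N`, with a six-membered carbon ring. C6-C8 forms between the methylene end and the carbon with the methoxy group. C3-C2 forms between the carbon with the nitro group and the carbon with the cyano group. C8-C2 drops to a single bond, C6-C5 drops to a single bond and C7-C3 drops to a single bond, while C5-C7 rises to a double bond, the one double bond of the ring. In the product C3, C2 and C8 stand side by side in the ring, each with its group and one hydrogen, and the drawing gives each of the three a stereo mark.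

Each reaction energy is taken between the separate, relaxed molecules of the two sides; both levels are run on one set of geometries, from B3LYP-D3(BJ)/def2-SVP; electronic energies in the gas phase are used throughout. At M06-2X/def2-TZVP this step's reaction energy is -35.6 kcal/mol; at ωB97M-V/def2-TZVP it is -38.6 kcal/mol: a shift of -3.0 kcal/mol. Within the class, over 4,069 counted steps, the median shift is -2.7 kcal/mol, with eight of ten between -4.1 kcal/mol and -1.8 kcal/mol; this step, one of those counted, lies inside that span. For a further step of this class, the reaction energy at ωB97M-V/def2-TZVP is estimated as the one at M06-2X/def2-TZVP less 2.7 kcal/mol, allowing 1.4 kcal/mol, as far as that span reaches from the median; it is the shift's spread that the margin measures: how near either level comes to the true value is another matter. For this step the rule yields -35.6 kcal/mol less 2.7 kcal/mol, that is -38.3 kcal/mol; the calculation at ωB97M-V/def2-TZVP has -38.6 kcal/mol, a gap of 0.3 kcal/mol, inside the margin.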